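`CC[N+:4](=[CH2:3])[O-:6].C[C:7]([N+](=O)[O-])=[CH2:5]>>CC[N:4]1[CH2:3][C@@:7](C)([N+](=O)[O-])[CH2:5][O:6]1`

`COC(=O)C[N+:4](=[CH2:3])[O-:6].C[C:7]([N+](=O)[O-])=[CH2:5]>>COC(=O)C[N:4]1[CH2:3][C@:7](C)([N+](=O)[O-])[CH2:5][O:6]1`

The two reactions drawn here belong to one class: read from left to right, each is a 1,3-dipolar cycloaddition of a nitrone to an alkene.

The alkene partner is the same in both reactions: a three-carbon alkene whose inner carbon, C7, carries a methyl group and a nitro group, and whose outer carbon, C5, is a bare methylene end. The nitrone core is also shared: a methylene carbon, C3, is double-bonded to a positively charged nitrogen, N4, which also holds a negatively charged oxygen, O6. In the ethyl member and the (methoxycarbonyl)methyl member alike, C3-C7 forms and O6-C5 forms. C3-N4 drops to a single bond, and C7-C5 drops to a single bond. The one change between the members is the group on N4: an ethyl group in the ethyl member, and in the (methoxycarbonyl)methyl member a methylene carrying a methyl ester. That group sits on the middle atom of the nitrone, which takes no new bond itself and stands next to C3 and O6, the two nitrone atoms that do. Each product is an isoxazolidine, a saturated ring of five atoms running N4, C3, C7, C5, O6, with O6 bonded back to N4. The ring keeps the group on N4, and C7 keeps its methyl and nitro groups.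

Gaps of 1.0 kcal/mol or less are left uncalled; either member's barrier starts from the separated molecules; one set of geometries, from B3LYP-D3(BJ)/def2-SVP, serves both levels; electronic energy and the gas phase apply to every barrier here.

At M06-2X/def2-TZVP the calculation gives 5.9 kcal/mol for the ethyl member and 4.5 kcal/mol for the (methoxycarbonyl)methyl member, a gap of 1.4 kcal/mol with the (methoxycarbonyl)methyl member as the lower.

The ethyl member's barrier stands at 6.0 kcal/mol and the (methoxycarbonyl)methyl member's at 4.7 kcal/mol at ωB97M-V/def2-TZVP: the two lie 1.3 kcal/mol apart, and the (methoxycarbonyl)methyl member has the lower barrier.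

Between M06-2X/def2-TZVP and ωB97M-V/def2-TZVP the two barriers move by +0.1 kcal/mol (the ethyl member) and +0.2 kcal/mol (the (methoxycarbonyl)methyl member); the gap between the two, counted as the (methoxycarbonyl)methyl member's barrier less the ethyl member's, changes from -1.4 kcal/mol to -1.3 kcal/mol, by 0.1 kcal/mol.

Among 268 counted pairs that 330 reactions of the class form, a gap moves by 0.2 kcal/mol in the median where a barrier moves by 0.7 kcal/mol (sizes alone), and by 0.5 kcal/mol or less in eight pairs of ten; counted over the 170 pairs whose gap is called at M06-2X/def2-TZVP: the same order at ωB97M-V/def2-TZVP in 159, the other order in none, too close to call in 11; this pair is among those counted.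

If a further pair of this class is in question, the gap at M06-2X/def2-TZVP carries over to ωB97M-V/def2-TZVP as it is, within 0.5 kcal/mol in eight cases of ten; the barriers themselves move at least twice as far: 0.7 kcal/mol in the median against 0.2 kcal/mol; these numbers leave aside how near either level comes to the truth.

For this pair the gap's move is 0.1 kcal/mol: within the 0.5 kcal/mol that covers eight cases of ten; and the order stands: the lower barrier is the (methoxycarbonyl)methyl member's at M06-2X/def2-TZVP and at ωB97M-V/def2-TZVP.

How often such an estimate holds was counted on some computed cases of the class; for further cases it may hold less often.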